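A: The forecaster thought at once of a hydrogen shift across a diene with a cis double bond. The reactant is `C=C/C=C\CC(C)(C)C` and the product is `C/C=C\C=C\C(C)(C)C`.

B: Walk me through the drawn structures before anything else.

A: With labels the step is `CC(C)(C)[CH2:4]/[CH:9]=[CH:8]\[CH:1]=[CH2:6]>>CC(C)(C)/[CH:4]=[CH:9]/[CH:8]=[CH:1]\[CH3:6]`. H4 stands on C4, the carbon that also carries the tert-butyl group. C4 is joined to C9, and the chain runs on through C8 and C1 to the terminal methylene C6. H4-C4 breaks and H4-C6 forms. C4-C9 rises to a double bond. C8-C1 rises to a double bond as well. C9-C8 drops to a single bond, and C1-C6 drops to a single bond, so C6 ends as a methyl carbon.

B: How did the forecaster get from there to a transition state?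

A: The forecaster pictured the two ends of the five-carbon chain reaching the same hydrogen in a cyclic arrangement. It reasoned that the cis double bond should let the two ends approach each other. The forecaster argued that such a transition state would carry almost no polarity, and it pictured the hydrogen bridging the two carbons in a nearly symmetric manner.

B: Nearly symmetric, yet with two different lengths?

A: The forecaster judged that the product should be somewhat more stable than the reactant, since it thought an alkyl group directly on an alkene carbon would help. It reasoned that this should pull the saddle point slightly toward the reactant. The bond to C4 was therefore expected to be a little shorter than the bond to C6, and both were expected to be long partial bonds. For the position of the saddle point the forecaster concluded that the hydrogen would sit roughly midway.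

B: And the height of the climb?

A: The forecaster assumed that shifts of this kind in simple dienes would have high barriers. It thought the tert-butyl group would have no strong electronic effect, so the trimming was expected to be marginal.

B: Then the geometry. Where does the hydrogen sit at the saddle point?

A: On the side of the new bond, the optimised structure has H4-C6 at 1.44 Å at the transition state. On that distance, the forecast of 1.48 Å for H4-C6 is 0.04 Å longer than the calculated value and counts as a hit.

B: And the bond that is being given up?

A: It starts as H4-C4 at 1.10 Å at the reactant end of the path, and the saddle point shows H4-C4 at 1.44 Å at the transition state. The forecast of 1.42 Å for H4-C4 is 0.02 Å shorter than the calculated value and counts as a hit.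

B: Lengths are one yardstick. What do the bond orders say?

A: A word on terms: by bond order is meant the Wiberg bond order in the IAO basis, by charge the IAO charge, at B3LYP-D3(BJ)/def2-SVP. In those terms, H4-C6 has covered 48% of the way to its product bond order at the transition state, and H4-C4 has covered 51% of the way to its product bond order.

B: What of the carbon chain?

A: At the same point the calculation finds C4-C9 with a bond order of 1.36 and C1-C6 with a bond order of 1.39. The two inner bonds appear as C9-C8 with a bond order of 1.47 and C8-C1 with a bond order of 1.45. Over the two bonds to hydrogen, the two forming and breaking bonds have made 50% of their change in bond order on average. As to where the saddle point lies, the blind forecast that the transition state would be central holds: the saddle point is central.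

B: Now the energy. State the convention.

A: Here energies are given in electronic energy with zero-point energy at ωB97M-V/def2-TZVP//B3LYP-D3(BJ)/def2-SVP in the gas phase, unless something else is named, and a barrier is counted from the reactant at its lowest located minimum. For the step as a whole the result is a -2.2 kcal/mol reaction energy in electronic energy with zero-point energy between the separate, relaxed molecules of the two sides at ωB97M-V/def2-TZVP//B3LYP-D3(BJ)/def2-SVP in the gas phase.

B: And the climb itself?

A: The computed path passes over a barrier in electronic energy with zero-point energy above the reactant at its lowest located minimum at ωB97M-V/def2-TZVP//B3LYP-D3(BJ)/def2-SVP in the gas phase that comes to 35.7 kcal/mol. Against that number, the blind forecast of 34.0 kcal/mol for the barrier in electronic energy with zero-point energy above the reactant at its lowest located minimum at ωB97M-V/def2-TZVP//B3LYP-D3(BJ)/def2-SVP in the gas phase lies 1.7 kcal/mol under the calculated value and counts as a hit.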